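Start with the substituents, as drawn. On the diene `CC(=O)O[C:4]([CH:3]=[CH2:8])=[CH2:6]`, the acetate ester group hangs through its single-bonded oxygen on C4, one of the two inner carbons of the four-carbon chain. The other inner carbon, C3, carries one hydrogen. The chain ends are two bare methylene ends: C6 is bonded to C4, and C8 is bonded to C3. So the diene has a single substituent, and C6 is the end right next to it.

On the alkene `O=C[C:5](Cl)=[CH2:7]`, everything sits on one carbon: C5 bears a chlorine atom and an aldehyde group, and its double-bond partner C7 is a bare methylene end.

Now what happens at those atoms. C8-C7 forms, joining two bare ends: the diene end that has no substituent on the neighbouring carbon, and the unsubstituted alkene carbon. C6-C5 forms, joining the ester side of the diene to the carbon with chlorine and aldehyde. In the same step, C8-C3 drops to a single bond, C4-C6 drops to a single bond, C7-C5 drops to a single bond, and C3-C4 rises to a double bond. The transition state is exo, with the aldehyde's carbonyl group s-cis to the alkene's double bond, and its reacting atoms form a ring of six atoms.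

The product is `CC(=O)O[C:4]1=[CH:3][CH2:8][CH2:7][C@@:5](Cl)(C=O)[CH2:6]1`, a six-membered carbon ring with one ring double bond. Going round the ring: C4, C3, C8, C7, C5, C6. Note to self on where the groups end up: the ester group stays on C4, now a ring carbon of the double bond, and C3 keeps its hydrogen. C8 and C7 are neighbouring ring methylenes. C5 is a ring carbon holding both chlorine and aldehyde, with no hydrogen, and is drawn with one defined configuration. C6 is the ring methylene between C4 and C5, so one ring carbon separates the ester-bearing carbon from the chlorine-bearing one.

As drawn, this reaction is a Diels-Alder reaction; a card of that class is counted over 39 such reactions that we have computed ourselves, each with a path that joins its two ends; all of them are computed here along the path that puts the dienophile's carbonyl, cyano or nitro group exo (away from the diene's inner carbons) and places the carbon that bears it 1,3 to the diene's substituted carbon on the new ring, and pair a 2-substituted open-chain diene with a 1,1-disubstituted alkene. The level is ωB97M-V/def2-TZVP//B3LYP-D3(BJ)/def2-SVP in the gas phase, the energies are electronic, and a barrier counts from the separated molecules. On the card the middle eight tenths of the barriers run from 15.8 kcal/mol to 18.5 kcal/mol, around a median of 17.6 kcal/mol. With each member left out in turn, the median of the others misses its barrier by 1.0 kcal/mol on the mean and comes within two kcal/mol for 90% of them. Made without this reaction, the estimate is 17.6 kcal/mol. Computed for this reaction itself, the barrier is 16.6 kcal/mol. That lies inside the span of the card's middle eight tenths. At 1.0 kcal/mol too high, the estimate's miss is about as large as the card's mean error of 1.0 kcal/mol. At the saddle point, for C8-C7 the card's middle eight tenths run from 1.99 Å to 2.11 Å, the card's estimate is 2.05 Å, the calculated length 2.01 Å; for C6-C5 the card's middle eight tenths run from 2.45 Å to 2.64 Å, the card's estimate is 2.53 Å, the calculated length 2.61 Å. By how far its bonds have changed, this is an early transition state.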